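`O=[C:8]1[O:7][C@H:3]2[CH:11]=[CH:5][C@:10]1(C(F)(F)F)[C:6](c1ccco1)=[CH:1]2`

A trifluoromethyl group sits on C10 and a furan ring, attached through a carbon beside its oxygen, sits on the neighbouring C6 in the reactant of `O=[C:8]1[O:7][C@H:3]2[CH:11]=[CH:5][C@:10]1(C(F)(F)F)[C:6](c1ccco1)=[CH:1]2>>O=[C:8]=[O:7].FC(F)(F)[c:10]1[cH:5][cH:11][cH:3][cH:1][c:6]1-c1ccco1`. C10 carries no hydrogen: its four bonds run to that trifluoromethyl group, to C6, to C5 and to the carbonyl carbon C8. C3 carries one hydrogen and is joined to the ring oxygen O7, to C11 and to C1. Three chains link C3 with C10: one through O7 and C8, where C8 bears the carbonyl oxygen; one through C11 and C5, two carbons joined by a double bond; and one through C1 and C6, again two carbons joined by a double bond. In the step drawn, C10-C8 breaks and C3-O7 breaks, and the pair O7 and C8 leaves with the carbonyl oxygen as carbon dioxide. In that molecule O7-C8 rises to a double bond, and C8 bears two double bonds. What is new in the other product is a benzene ring made of C10, C5, C11, C3, C1 and C6, in which C10 has the trifluoromethyl group as its outside substituent and C3 bears its hydrogen alone.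

30 reactions that we have computed ourselves make up a card (the numbers of one class's reactions, counted together) of this reaction's class: each is, as drawn, a retro-Diels-Alder loss of carbon dioxide from the bicyclic adduct of a 2-pyrone and an alkyne; all of them start from the adduct of a 2-pyrone with one group at position 3, and a terminal alkyne; they have 16 to 22 non-hydrogen atoms in all. At ωB97M-V/def2-TZVP//B3LYP-D3(BJ)/def2-SVP in the gas phase, all energies are electronic; a barrier counts from the minimum at the reactant end of the path. The card's median barrier is 18.9 kcal/mol, and eight of ten of its barriers lie between 17.3 kcal/mol and 20.0 kcal/mol. The card checks itself: one member is left out and estimated by the median of the rest, and so each in turn; the mean miss is 0.7 kcal/mol, and 97% of the members are met within two kcal/mol. The other members' median gives this reaction 18.8 kcal/mol. Computed for this reaction itself, the barrier is 18.9 kcal/mol. Held against the range that eight in ten of the card's barriers fill, this barrier lies inside it. By 0.1 kcal/mol the estimate is too low: a miss smaller than the card's mean error, 0.7 kcal/mol. At the saddle point, the card has C10-C8 between 1.76 Å and 1.84 Å in eight of ten reactions and estimates 1.79 Å; calculated: 1.79 Å; the card has C3-O7 between 1.86 Å and 1.92 Å in eight of ten reactions and estimates 1.90 Å; calculated: 1.91 Å.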